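The bonds that have to be made and broken stand in this reaction, `[H]/[N:7]=[C:8](\O)[N:9](C)[C:5](=O)O>>C/[N:9]=[C:8](\O)[NH:7][C:5](=O)O`: C5-N7 forms and N9-C5 breaks. In this step a carbon-nitrogen bond forms, a carbon-nitrogen bond breaks, a carbon-nitrogen single bond becomes a double bond and a carbon-nitrogen double bond becomes a single bond; the steps of its class, steps that start from one molecule, taken from two public data sets and computed anew, all share this pattern of bonds between the same elements. Membership goes by the changing bonds and by which of them share an atom, not by what else the molecule bears; the largest member has 9 non-hydrogen atoms.

The reactant is a neutral open chain built around C8, with no formal charge on any atom. C8 carries a hydroxyl group, a double bond to N7 and a single bond to N9. N7 has one hydrogen and no other neighbour besides C8. N9 has three neighbours: C8, a methyl group and C5. C5 is the carbon of a carboxyl group, with a carbonyl oxygen and a hydroxyl group on it, and N9 is its one link to the rest of the molecule. N7 and N9 are both bonded to C8, and the carboxyl group has to pass from N9 to N7 across that carbon. At the saddle point the reacting atoms C5, N7, C8 and N9 form a ring of four atoms. N9-C8 rises to a double bond and C8-N7 drops to a single bond. New in the product is the C5-N7 bond: N7 now bears its hydrogen, C8 and the carboxyl group, while N9 bears the methyl group and its double bond to C8.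

Counted from the minimum at the reactant end of the path: electronic energies, gas phase, geometries from B3LYP-D3(BJ)/def2-SVP throughout. The barrier of this step: 37.0 kcal/mol at B3LYP-D3(BJ)/def2-SVP; 36.3 kcal/mol at ωB97M-V/def2-TZVP; the move, -0.7 kcal/mol. Its class, 83 steps computed alike, has a median of -0.6 kcal/mol for that change, with eight of ten from -2.2 kcal/mol to +4.5 kcal/mol: this step lies inside that span. The class's median move, -0.6 kcal/mol, is smaller than the allowance: on a next step of this class computed alike it is the allowance that counts: 5.1 kcal/mol around the barrier at B3LYP-D3(BJ)/def2-SVP with the median added, as in eight of ten or more of these steps. With nothing added this step's barriers at B3LYP-D3(BJ)/def2-SVP and at ωB97M-V/def2-TZVP lie 0.7 kcal/mol apart; adding the median gives 36.4 kcal/mol and leaves 0.1 kcal/mol: within the allowance. This step is itself among the 83 steps counted.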